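The question: for `n1c(c(n2c1ccc(Cl)c2)NCc1ccc(OC)cc1)-c1ncc[c:6](c1)[Cl:4].c1ccn[n-:5]1>>c1c(Cl)cn2c(c1)nc(c2NCc1ccc(cc1)OC)-c1c[c:6](ccn1)-[n:5]1cccn1.[Cl-:4]`, how large is the barrier, and how long are C6-N5 and C6-Cl4 at the transition state?

The forecaster could see the structures, the bonds that change and the conditions of the calculation; it could see none of the calculation's numbers. The drawing shows an attack by an anion on a halogen-bearing aromatic carbon. In the substrate `[Cl:4][c:6]1cc(-c2nc3ccc(cn3c2NCc2ccc(cc2)OC)Cl)ncc1`, C6 carries Cl4, and in the pyrazolide `n1ccc[n-:5]1`, N5 carries the formal negative charge. The bond C6-N5 forms and the bond C6-Cl4 breaks, which gives `c1cnn(-c2ccnc(-c3c(NCc4ccc(OC)cc4)n4c(ccc(Cl)c4)n3)c2)c1` and `[Cl-]`.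

The forecaster reasoned that the ring nitrogen para to C6 could take up the negative charge, so C6 should be properly activated. It judged that the fused substituent would offer little extra activation. It thought that the pyrazolide was a moderately weak nitrogen anion and that chloride was a good leaving group. The forecaster reasoned that the two partners would be strongly bound to each other in the gas phase. That binding should be lost or reorganized at the saddle point, and the charge of the anion should be poorly stabilized there, which would raise the barrier. For the geometry, the forecaster expected C6-N5 to be clearly bonding at the saddle point, though longer than in the product. It expected C6-Cl4 to be moderately stretched there, since loss of chloride should come soon after the addition.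

Now for the answer from the calculation. OrbMol v2 (a neural network potential) produced geometries and energies. Barriers start from the complex of the two partners, in gas-phase free energy (1 atm, 298 K, low modes treated after Grimme).

For the step as drawn, the calculation shows a 16.9 kcal/mol barrier. The blind guess of 19.0 kcal/mol for the barrier lies 2.1 kcal/mol over the calculated value. The energy balance of the step is a -35.4 kcal/mol reaction energy between the two end minima, the products staying together as one complex. Only one starting conformer and arrangement of the partners was followed.

Next come the two bonds. Wiberg bond orders and charges stem from GFN2-xTB. The saddle point carries C6-N5 with a bond order of 0.39 at the transition state, beside C6-Cl4 with a bond order of 0.91.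

For the bond to nitrogen, the optimised product has C6-N5 at 1.41 Å at the product end of the path, and the saddle point has a C6-N5 distance of 1.96 Å at the saddle. The forecast of 1.88 Å for C6-N5 is 0.08 Å shorter than the calculated value.

For the bond to chlorine, the reactant has C6-Cl4 at 1.74 Å at the path's start, and the saddle point has C6-Cl4 of length 1.78 Å at the transition state. The guess of 2.10 Å for C6-Cl4 is 0.32 Å longer than the calculated value. The potential mimics ωB97M-V in def2-TZVPD. The energy of the saddle point was lowered by three tenths of a kcal/mol, a shift fitted to DFT on similar steps.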